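At the reactant end of the path stand the two partners of the reaction `[CH:8]#[N+:2][S-:3].CCC[C:4]1=[CH:6]CCC1>>CCC[C@:4]12CCC[C@H:6]1[S:3][N:2]=[CH:8]2`. As drawn, from left to right, this step is a 1,3-dipolar cycloaddition of a nitrile sulfide to an alkene.

In `[CH:8]#[N+:2][S-:3]`, C8 carries one hydrogen and a triple bond to N2. N2 bears the positive formal charge, and S3, joined to N2 alone, bears the negative one. The other partner, `CCC[C:4]1=[CH:6]CCC1`, holds a five-membered ring with one double bond, C4-C6. C4 carries the propyl chain and C6 carries one hydrogen.

Two bonds form: C8-C4 and S3-C6. Each joins an end of `[CH:8]#[N+:2][S-:3]` to a carbon of the ring double bond. C4-C6 drops to a single bond, and C8-N2, drawn triple on the left, is drawn double on the right. The product `CCC[C@@:4]12[CH:8]=[N:2][S:3][C@@H:6]1CCC2` holds two five-membered rings that share one bond. That shared bond is C4-C6. The new ring runs through C4, C8, N2, S3 and C6. In the product, C4 holds four carbon neighbours: the propyl chain, C8 and two ring carbons. C6 holds S3, one hydrogen and two ring carbons. Both C4 and C6 are stereocentres as drawn, and the product is drawn with no formal charge on any atom.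

From here on, barriers are counted from the complex of the two partners; unless something else is named they are given in electronic energy, in the gas phase, at B3LYP-D3(BJ)/def2-SVP. Likewise, the bond orders are of Wiberg's kind, in the IAO basis. Look at C8-C4 and S3-C6 on the climb. 25% into the stretch of the path in which the bonds change, the electronic energy at B3LYP-D3(BJ)/def2-SVP in the gas phase stands at 9.7 kcal/mol above the complex of the two partners; C8-C4 is 2.24 Å long (bond order 0.26), S3-C6 is 2.90 Å long (0.21).

Where does the transition state lie? The transition state comes at 26% of the stretch of the path in which the bonds change. Judged by how far the bond changes have come, the transition state is early.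

How high is the barrier at that transition state? The climb comes out as a barrier of 9.7 kcal/mol in electronic energy above the complex of the two partners at B3LYP-D3(BJ)/def2-SVP in the gas phase. Beside it stands a barrier of 13.2 kcal/mol in electronic energy above the complex of the two partners at ωB97M-V/def2-TZVP//B3LYP-D3(BJ)/def2-SVP in the gas phase.

How long are C8-C4 and S3-C6 toward the close of the stretch? 97% into the stretch of the path in which the bonds change, the electronic energy at B3LYP-D3(BJ)/def2-SVP in the gas phase stands at 28.8 kcal/mol below the complex of the two partners; C8-C4 is 1.54 Å long (bond order 0.95), S3-C6 is 2.16 Å long (0.86). The point at 97% of that stretch is not the path's end: its energy stands 12.5 kcal/mol above the minimum at the product end of the path. The calculation finds a reaction energy in electronic energy between the minima at the two ends of the path at B3LYP-D3(BJ)/def2-SVP in the gas phase that comes to -41.3 kcal/mol. This step's reaction energy is better taken from ωB97M-V/def2-TZVP, which on the same geometries gives -49.9 kcal/mol.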